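Look at the two molecules as drawn, `[O-:9][N+:5]#[C:3]C(F)(F)F` and `C[C:2]1=[CH:4]CCCC1=O`. In the first, C3 carries the trifluoromethyl group and is joined to N5, which bears a positive formal charge, and N5 is joined to O9, which bears the negative one. In the second, C2 carries a methyl group and sits next to the ketone carbon of a six-membered ring, while C4 carries one hydrogen. What has to happen? C3-C2 forms and O9-C4 forms, and the reacting atoms make a ring of five at the transition state. C2-C4 drops to a single bond, C3-N5 drops to a double bond, and the product is `C[C@]12C(=O)CCC[C@H]1ON=C2C(F)(F)F`.

How high would you put the climb, seeing only this? The forecaster reasoned that the trifluoromethyl group pulls electron density out of the dipole and should make it very reactive toward alkenes. It thought that the alkene, conjugated with the ketone, is itself poor in electrons, so that the orbital match would be less than ideal. The forecaster argued that the methyl group on C2 should add a cost as C3 approaches a carbon that ends up with four substituents. For the reaction energy it expected a strongly negative value, since two sigma bonds would replace weaker pi bonding and the dipolar character would be lost. The forecaster thought that the lost conjugation, the new quaternary centre and the fused rings should take something back.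

Before any energy, you need the convention: unless something else is named, an energy here is an electronic energy at ωB97M-V/def2-TZVP on geometries from B3LYP-D3(BJ)/def2-SVP in the gas phase, and a barrier is counted from the separated molecules. For this saddle point the calculation finds a barrier of 11.3 kcal/mol in electronic energy above the separated molecules at ωB97M-V/def2-TZVP//B3LYP-D3(BJ)/def2-SVP in the gas phase. On the height of the step, the blind forecast of 15.0 kcal/mol for the barrier in electronic energy above the separated molecules at ωB97M-V/def2-TZVP//B3LYP-D3(BJ)/def2-SVP in the gas phase lies 3.7 kcal/mol over the calculated value. The blind forecast of -42.0 kcal/mol for the reaction energy in electronic energy between the separate, relaxed molecules of the two sides at ωB97M-V/def2-TZVP//B3LYP-D3(BJ)/def2-SVP in the gas phase lies 9.2 kcal/mol over the calculated value.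

Is that one barrier the whole answer? You can quote the same saddle point in other kinds of energy. Start with the vibrations: going from electronic energy to electronic energy with zero-point energy at B3LYP-D3(BJ)/def2-SVP in the gas phase moves the barrier, counted from the separated molecules, by 0.6 kcal/mol, which counts as about the same. Next, going from electronic energy to enthalpy at B3LYP-D3(BJ)/def2-SVP in the gas phase moves the barrier, counted from the separated molecules, by 0.1 kcal/mol, which counts as about the same. Now comes the free energy, where going from electronic energy to free energy (harmonic, 1 atm) at B3LYP-D3(BJ)/def2-SVP in the gas phase raises the barrier, counted from the separated molecules, by 15.3 kcal/mol. With the low modes handled after Grimme, going from electronic energy to free energy (low modes after Grimme, 1 atm) at B3LYP-D3(BJ)/def2-SVP in the gas phase raises the barrier, counted from the separated molecules, by 15.1 kcal/mol.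

One choice remains, the standard state. For a dissolved species the free energy is conventionally referred to a concentration of one mole per litre and not to the pressure of an ideal gas. With that choice the same saddle point shows a barrier of 24.5 kcal/mol in free energy (low modes after Grimme, 1 M) above the separated molecules at ωB97M-V/def2-TZVP//B3LYP-D3(BJ)/def2-SVP in the gas phase.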